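Start with the groups around the reacting atoms in `CC[C@H]1[C@H]([N+](=O)[O-])[C@H:9]2[CH:3]=[N:2][C@@H:8]1[N:6]=[N:7]2>>CC[C@H]1[C@H]([N+](=O)[O-])[CH:9]=[CH:3][N:2]=[CH:8]1.[N:7]#[N:6]`: C9 and C8 each carry one hydrogen, C9 is bonded to the ring carbon with the nitro group, and C8 to the ring carbon with the ethyl group. C9 and C8 are the bridgeheads of `CC[C@@H]1[C@@H:8]2[N:2]=[CH:3][C@@H:9]([N:7]=[N:6]2)[C@H]1[N+](=O)[O-]`, linked by three bridges of two atoms each: C3 and N2 joined by a double bond, N6 and N7 joined by a double bond, and the two substituted carbons joined by a single bond. C9 is bonded to C3 and N7, C8 to N2 and N6. As drawn, from left to right, this step is a retro-Diels-Alder loss of dinitrogen from the bridged adduct of an azine and an alkene or allene. Two bonds break, C9-N7 and N6-C8, and N7-N6 rises to a triple bond in `N#N`. C9-C3 rises to a double bond, C8-N2 rises to a double bond, and N2-C3 drops to a single bond. New in `CC[C@@H]1[CH:8]=[N:2][CH:3]=[CH:9][C@H]1[N+](=O)[O-]` is a single six-membered ring with N2 as its one nitrogen, C9 and C8 each now bearing one hydrogen and a double bond. The two barriers are taken from the reactant at its lowest located minimum; one level serves throughout, B3LYP-D3(BJ)/def2-SVP in the gas phase, for geometries and harmonic frequencies too; in this class one molecule passes through the saddle point. The zero-point energy is the vibrational energy left at absolute zero; the saddle point's share less the starting point's is added to the electronic barrier. This step's correction, -1.9 kcal/mol, is the barrier with zero-point energy, 4.7 kcal/mol, less the electronic barrier, 6.6 kcal/mol. 562 steps counted for the class: a median correction of -1.9 kcal/mol, four in five between -2.0 kcal/mol and -1.7 kcal/mol; this step's correction lies inside that range. Expect a further step's barrier with zero-point energy to be its electronic barrier less 1.9 kcal/mol, with a margin of 0.2 kcal/mol, as in at least four of five counted steps of the class. Checked on this step itself: 4.7 kcal/mol from the rule, 4.7 kcal/mol from the calculation, a distance of 0.0 kcal/mol, inside the margin.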